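At the saddle point of this step, how much of each reacting bond is there? We put the reaction on the board: `c1(c(OC)c([c:3](c2[C@@H]([C@@H](OC)C(Oc12)(C)C)Cl)[O-:5])Cl)C(C)=O.[Br:6][CH2:9]C=C>>[C@@H]1(Cl)[C@@H](OC)C(C)(C)Oc2c1[c:3](c(Cl)c(c2C(C)=O)OC)[O:5][CH2:9]C=C.[Br-:6]`. What happens here is a halide displacement at carbon by an aryloxide.

Let us read the drawing slowly. O5-C9 forms and C9-Br6 breaks; those are the two bonds that the drawing marks for change. O5 carries the formal negative charge of the substrate and is bonded to C3, a ring carbon. On one side of C3 stands a ring carbon bearing a chlorine. On the other side stands a ring-fusion carbon, and its neighbour in the oxygen ring bears a second chlorine. C9 is a methylene carbon, bonded to the bromine and to a vinyl group.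

We write our questions on the board. How long are the two reacting bonds at the transition state? How straight is the line from oxygen through carbon to bromine? Which molecule gives up charge? How high is the barrier, and where does the step finish?

We begin with the distances. The allyl bromide carries C9-Br6 measuring 1.97 Å at the path's reactant end. The saddle point shows lengths of 1.95 Å for O5-C9 and 2.60 Å for C9-Br6 at the saddle. The allyl ether carries an O5-C9 length of 1.45 Å at the path's end. For the line through carbon, we have O5-C9-Br6 at 166° in the transition state.

Lengths from two different kinds of bond are hard to set side by side, so we turn to another measure. Here, charges and Wiberg bond orders stem from GFN2-xTB. The saddle point holds O5-C9 with a bond order of 0.37 at the saddle point and C9-Br6 with a bond order of 0.38. The aryl side of that oxygen shows C3-O5 with a bond order of 1.32.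

Now the charge: which way does it go between the two molecules? The substrate has given up charge at the transition state, and the allyl bromide has taken up charge at the saddle point.

That leaves the energies. The neural network potential OrbMol v2 yielded both geometries and energies. Here, gas-phase free energy (Grimme's treatment of low modes, at 298 K and 1 atm) is meant, counted from the separate molecules, where nothing else is named. The computation shows a barrier of 19.5 kcal/mol. For the whole step, we have a reaction energy that comes to 6.5 kcal/mol between the separate, relaxed molecules of the two sides. The path was followed from one starting conformer. The potential approximates ωB97M-V/def2-TZVPD. In a polar solvent, which stabilises the halide ion, such an alkylation as a rule runs downhill; the uphill reaction energy holds for the gas phase.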